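`CC(C)(C)[C:8](=[O:1])[SiH3:6]`

When the group on C8 is varied in the shift of silicon from carbon to oxygen, which quantities change from member to member along with the barrier?

The one position that varies is the group on C8, and six groups are tried there: tert-butyl in `CC(C)(C)C(=O)[SiH3]`, 4-nitrophenyl in `O=C([SiH3])c1ccc([N+](=O)[O-])cc1`, phenyl in `O=C([SiH3])c1ccccc1`, 4-chlorophenyl in `O=C([SiH3])c1ccc(Cl)cc1`, 4-methoxyphenyl in `COc1ccc(C(=O)[SiH3])cc1` and 4-methylphenyl in `Cc1ccc(C(=O)[SiH3])cc1`. For the tert-butyl member the step is `CC(C)(C)[C:8](=[O:1])[SiH3:6]>>CC(C)(C)[C:8][O:1][SiH3:6]`. The other five members differ from it as drawn in the group on C8 alone.

In every member Si6-O1 forms and Si6-C8 breaks. C8-O1 drops to a single bond. The silicon, with its three hydrogens, moves from C8 to the neighbouring O1, and C8 ends up bonded to two atoms as drawn: O1 and the first atom of the group that varies.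

That group stands directly on a reacting atom, and the six members fall into two sets as drawn. In the tert-butyl member, C8 is bonded to a saturated carbon that carries three methyl groups. In the other five, C8 is bonded to a carbon of a benzene ring. Within this second set the phenyl member has nothing further on the ring, while the other four carry a group on the ring carbon across the ring from the carbon that bears C8. That group is joined to the ring through nitrogen in the 4-nitrophenyl member, through chlorine in the 4-chlorophenyl member, through oxygen in the 4-methoxyphenyl member and through carbon in the 4-methylphenyl member. None of Si6, C8 and O1 is bonded to that ring carbon. The 4-nitrophenyl member alone carries formal charges, both on its nitro group.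

Two questions are open at this point. How high is the barrier for each group, and what else moves from member to member?

Energies are given in electronic energy at ωB97M-V/def2-TZVP//B3LYP-D3(BJ)/def2-SVP in the gas phase, unless something else is named, and a barrier is counted from the reactant at its lowest located minimum. Starting with the barriers, the highest barriers in electronic energy above the reactant at its lowest located minimum at ωB97M-V/def2-TZVP//B3LYP-D3(BJ)/def2-SVP in the gas phase in the series are about the same: 30.2 kcal/mol for the tert-butyl member and 29.4 kcal/mol for the 4-nitrophenyl member. Among the remaining members, the barrier in electronic energy above the reactant at its lowest located minimum at ωB97M-V/def2-TZVP//B3LYP-D3(BJ)/def2-SVP in the gas phase for the phenyl member, 28.3 kcal/mol, and that for the 4-chlorophenyl member, 28.2 kcal/mol, are about the same. For the last pair of groups, the barrier in electronic energy above the reactant at its lowest located minimum at ωB97M-V/def2-TZVP//B3LYP-D3(BJ)/def2-SVP in the gas phase for the 4-methoxyphenyl member, 27.2 kcal/mol, and that for the 4-methylphenyl member, 27.9 kcal/mol, are about the same. Across all six groups the calculation gives a range of 3.0 kcal/mol between the lowest and the highest value of the barrier in electronic energy above the reactant at its lowest located minimum at ωB97M-V/def2-TZVP//B3LYP-D3(BJ)/def2-SVP in the gas phase in the series.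

Now for the other quantities, one at a time. The first is the energy of the whole step, from the carbonyl compound on the left to the structure with two-coordinate C8 on the right. In rising order of the reaction energy in electronic energy between the separate, relaxed molecules of the two sides at ωB97M-V/def2-TZVP//B3LYP-D3(BJ)/def2-SVP in the gas phase: the 4-methoxyphenyl member, 25.5 kcal/mol, and the 4-chlorophenyl member, 25.9 kcal/mol, and the 4-methylphenyl member, 26.0 kcal/mol, and the 4-nitrophenyl member, 26.3 kcal/mol, and the phenyl member, 26.3 kcal/mol, about the same; the tert-butyl member, 28.9 kcal/mol.

The next quantity is a distance at the transition state. How long has the breaking bond Si6-C8 become in each member? In rising order of the length of Si6-C8 at the transition state: the 4-chlorophenyl member, 2.05 Å, and the 4-nitrophenyl member, 2.05 Å, and the 4-methoxyphenyl member, 2.06 Å, and the 4-methylphenyl member, 2.06 Å, and the phenyl member, 2.06 Å, about the same; the tert-butyl member, 2.10 Å.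

The remaining questions concern the bonds and the atoms they join, and here bond orders are Wiberg bond orders in the IAO basis and charges are IAO charges, at B3LYP-D3(BJ)/def2-SVP. How far have the two bonds come at the transition state? Taking the first two members, on average the two forming and breaking bonds stand at 64% of their change in bond order at the transition state of the tert-butyl member, and on average the two forming and breaking bonds stand at 56% of their change in bond order at the transition state of the 4-nitrophenyl member. Within the set with a ring on C8, on average the two forming and breaking bonds stand at 59% of their change in bond order at the transition state of the phenyl member, and on average the two forming and breaking bonds stand at 58% of their change in bond order at the transition state of the 4-chlorophenyl member. For the two groups still open, on average the two forming and breaking bonds stand at 60% of their change in bond order at the transition state of the 4-methoxyphenyl member, and on average the two forming and breaking bonds stand at 60% of their change in bond order at the transition state of the 4-methylphenyl member. In terms of position on the path, the transition state of the tert-butyl member is late, and the transition state of the 4-nitrophenyl member is central.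

How evenly do the two bonds change? The calculation finds a synchronicity of 0.91 at the transition state of the tert-butyl member and a synchronicity of 0.89 at the transition state of the 4-nitrophenyl member. Next in the series come a synchronicity of 0.89 at the transition state of the phenyl member and a synchronicity of 0.88 at the transition state of the 4-chlorophenyl member. The pair that remains has a synchronicity of 0.88 at the transition state of the 4-methoxyphenyl member and a synchronicity of 0.89 at the transition state of the 4-methylphenyl member.

The final quantity is the charge on O1, the atom that takes up silicon. The computed structures have O1 with a charge of -0.47 e at the transition state of the tert-butyl member and O1 with a charge of -0.46 e at the transition state of the 4-nitrophenyl member. The next pair shows O1 with a charge of -0.48 e at the transition state of the phenyl member and O1 with a charge of -0.48 e at the transition state of the 4-chlorophenyl member. The series closes on O1 with a charge of -0.49 e at the transition state of the 4-methoxyphenyl member and O1 with a charge of -0.49 e at the transition state of the 4-methylphenyl member.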